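`N[NH:2][C@H:3](N)[NH:6][CH3:1]`

The bonds to be made and broken among C1, N2, C3 and N6 are read from the labelled reaction: `N[NH:2][C@H:3](N)[NH:6][CH3:1]>>[H]/[N:6]=[CH:3]/N.N[NH:2][CH3:1]`. A carbon-nitrogen bond forms, two carbon-nitrogen bonds break and a carbon-nitrogen single bond becomes a double bond: this step and the other members of its class, steps that start from one molecule, taken from a public data set and computed anew, share this pattern of bonds. For the class it counts which bonds change and which of them share an atom, nothing else in the molecule; no member has more than 10 non-hydrogen atoms.

Here C1-N2 forms, C1-N6 breaks, N2-C3 breaks, and C3-N6 rises to a double bond. The reactant, `[CH3:1][NH:6][C@@H:3](N)[NH:2]N`, is an open-chain molecule built around one carbon, C3, a stereocentre as drawn, which carries four different substituents: a hydrogen, an unlabelled amino group, N2 and N6. N2 bears one hydrogen and a terminal amino group. N6 bears one hydrogen and C1, the carbon of a methyl group. At the saddle point the reacting atoms C1, N2, C3 and N6 form a ring of four atoms. The single reactant gives two products. One of them, `[H]/[N:6]=[CH:3]/N`, is formamidine: its new double bond joins C3 to N6, C3 now bears one hydrogen and the amino group, and N6 now bears one hydrogen. The other, `[CH3:1][NH:2]N`, is methylhydrazine, whose new bond joins C1 to N2.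

On geometries from B3LYP-D3(BJ)/def2-SVP throughout: electronic energies in the gas phase, with barriers from the minimum at the reactant end of the path. 86.8 kcal/mol at M06-2X/def2-TZVP, 84.9 kcal/mol at ωB97M-V/def2-TZVP: this step's barrier moves by -1.9 kcal/mol between the two. Its class, 162 steps computed alike, has a median of -1.2 kcal/mol for that change, with eight of ten from -1.9 kcal/mol to -0.5 kcal/mol: this step lies at the lower edge of that span. The barrier at M06-2X/def2-TZVP with the class's median added came within 0.7 kcal/mol of the barrier at ωB97M-V/def2-TZVP in eight of ten or more of these steps: allow for as much on a next step of the class. With nothing added this step's barriers at M06-2X/def2-TZVP and at ωB97M-V/def2-TZVP lie 1.9 kcal/mol apart; the sum with the median, 85.6 kcal/mol, is 0.7 kcal/mol off, within the allowance. This step is one of the 162 steps counted.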